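What happens, bond by bond, in `CC(C)C[C:9]1=[CH:5][CH:7]=[CH:8][CH2:4][S:3](=O)(=O)[CH2:6]1>>CC(C)C[C:9](/[CH:5]=[CH:7]\[CH:8]=[CH2:4])=[CH2:6].O=[S:3]=O`?

Start from the drawing, and look at what sits around the reacting atoms. S3 carries two oxygens and is bonded to two methylene carbons, C4 and C6. C6 is joined to C9, which bears the isobutyl group and has a double bond to C5. On the other side, C4 is joined to C8, which has a double bond to C7, and C7 is joined to C5. The ring as drawn has seven members.

Now compare the two sides of the arrow. Two bonds break, C4-S3 and C6-S3. In the drawing, C4-C8, C7-C5 and C9-C6 each rise to a double bond, while C8-C7 and C5-C9 each drop to a single bond. C4 and C6 end up as methylene ends of an open chain.

The step drawn here, read from left to right, is a cheletropic loss of sulfur dioxide from a 2,7-dihydrothiepine 1,1-dioxide to a hexa-1,3,5-triene whose middle double bond is cis along the chain.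

Before any calculation, what might one predict from these structures? The forecaster reasoned that the step would run through a single concerted transition state, with no intermediate on the way. The forecaster pictured the diene in the ring as close in geometry to the triene, and it expected a moderate barrier. Loss of a stable small gas molecule should add driving force, and the gain of conjugation should add more. The forecaster reasoned that the isobutyl group would let the fragment C6, C9, C5 carry partial charge or unpaired density better than the fragment C4, C8, C7, a premise that is probably mistaken, since the group sits on C9, the middle carbon of its allyl unit, where little of either would reside. On that premise it expected C6-S3 to lengthen ahead of C4-S3, because the bond that leaves the better stabilised fragment should stretch first. The forecaster concluded that the step would be exothermic and that its transition state would be central.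

Now let us walk along the path, starting from the ring. What follows is electronic energy at B3LYP-D3(BJ)/def2-SVP in the gas phase wherever nothing else is named, with each barrier counted from the minimum at the reactant end of the path. By bond order is meant the Wiberg bond order in the IAO basis.

Take the two bonds to S3, C4-S3 and C6-S3: 49% into the stretch of the path in which the bonds change, the electronic energy at B3LYP-D3(BJ)/def2-SVP in the gas phase stands at 20.8 kcal/mol above the minimum at the reactant end of the path; C4-S3 is 2.45 Å long (bond order 0.26), C6-S3 is 2.18 Å long (0.41).

Where does the transition state lie? The transition state lies at 55% of the stretch of the path in which the bonds change. The blind forecast that the transition state would be central does not hold: judged by how far the bond changes have come at the transition state, 66% on average (under 40% early, over 60% late), the transition state is late; the per cent of the stretch says where it lies on the way, which is another measure.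

How high is the climb? The calculation arrives at a barrier of 38.0 kcal/mol in electronic energy above the minimum at the reactant end of the path at ωB97M-V/def2-TZVP//B3LYP-D3(BJ)/def2-SVP in the gas phase. The path itself shows a barrier of 21.0 kcal/mol in electronic energy above the minimum at the reactant end of the path at B3LYP-D3(BJ)/def2-SVP in the gas phase. The blind forecast of 30.0 kcal/mol for the barrier in electronic energy above the minimum at the reactant end of the path at B3LYP-D3(BJ)/def2-SVP in the gas phase was 9.0 kcal/mol too high.

Do the two carbon-sulfur bonds change at once or in sequence? The blind forecast that C6-S3 would change before C4-S3 along the path has the numbers leaning against it: the lengths and bond orders put C4-S3 ahead, though not by enough on every measure for a firm call.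

As for the shape of the path, the forecast that the path would run in one stage holds: the path has a single stage.

Now return to C4-S3 and C6-S3 once again: 74% into the stretch of the path in which the bonds change, the electronic energy at B3LYP-D3(BJ)/def2-SVP in the gas phase stands at 19.4 kcal/mol above the minimum at the reactant end of the path; C4-S3 is 2.67 Å long (bond order 0.10), C6-S3 is 2.46 Å long (0.19).

At 74% of that stretch the path is not yet at its end: the energy there lies 4.3 kcal/mol above the minimum at the product end of the path. The step has a 15.1 kcal/mol reaction energy in electronic energy between the minima at the two ends of the path at B3LYP-D3(BJ)/def2-SVP in the gas phase. The blind forecast that the step would be exothermic does not hold at this level. This step's reaction energy is better taken from ωB97M-V/def2-TZVP, which on the same geometries gives +25.7 kcal/mol.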